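`CC(=O)[N:6]=[S@@:2](C(F)(F)F)[CH2:1][C:9](C)=[CH2:8]`

Start with the drawing, as you would at the board. Sulfur S2 carries a trifluoromethyl group, a double bond to N6 and a single bond to the methylene carbon C1. Nitrogen N6 carries an acetyl group. From C1 the chain runs to C9, which bears a methyl group and a double bond to the methylene end C8. Here is the whole step as drawn: `CC(=O)[N:6]=[S@@:2](C(F)(F)F)[CH2:1][C:9](C)=[CH2:8]>>CC(=O)[N:6]([CH2:8][C:9](C)=[CH2:1])[S:2]C(F)(F)F`.

As drawn, from left to right, this step is a [2,3] rearrangement of an allyl sulfilimine to an N-allyl sulfenamide.

Now read the changes off the two sides. C8-N6 forms and C1-S2 breaks. In the drawing, C8-C9 and S2-N6 drop to single bonds and C9-C1 rises to a double bond.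

What would you predict from the structures alone? One would expect a single passage through one transition state, with no charge-separated species sitting in a well. The forecaster reasoned that the trifluoromethyl group would make sulfur a good leaving centre and weaken C1-S2. It also thought that the acetyl group would temper the nucleophilicity of N6. The forecaster concluded that C1-S2 would change before C8-N6. It argued that an exothermic step would pull the transition state toward the reactant side. It also reasoned that C8 and N6 would still need a substantial approach, and it judged that the transition state would be central. With a weak carbon-sulfur bond and a strongly withdrawing group on sulfur, the step should be quite facile.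

Now turn to the calculation. Note the ground rules: the level is B3LYP-D3(BJ)/def2-SVP in the gas phase, the energies are given in electronic energy and a barrier is counted from the minimum at the reactant end of the path, unless something else is named. Also, charges are IAO charges and bond orders are Wiberg bond orders in the IAO basis.

Keep your eye on C8-N6 and C1-S2.

At 26% of the stretch of the path in which the bonds change, the electronic energy at B3LYP-D3(BJ)/def2-SVP in the gas phase is 6.5 kcal/mol above the minimum at the reactant end of the path, with C8-N6 at 2.69 Å (bond order 0.06), C1-S2 at 2.01 Å (0.74).

Where does the transition state lie? 47% of the stretch of the path in which the bonds change lies before the transition state.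

How far have the bonds come at that saddle point? The blind forecast that the transition state would be central does not hold: judged by how far the bond changes have come at the transition state, 33% on average (under 40% early, over 60% late), the transition state is early; the per cent of the stretch says where it lies on the way, which is another measure.

How high is the pass? The calculation gives a barrier of 18.2 kcal/mol at ωB97M-V/def2-TZVP//B3LYP-D3(BJ)/def2-SVP in the gas phase, in electronic energy, above the minimum at the reactant end of the path. Along the path itself you have a barrier of 9.0 kcal/mol at B3LYP-D3(BJ)/def2-SVP in the gas phase, in electronic energy, above the minimum at the reactant end of the path. The blind forecast of 20.0 kcal/mol for the barrier in electronic energy above the minimum at the reactant end of the path at B3LYP-D3(BJ)/def2-SVP in the gas phase lies 11.0 kcal/mol over the calculated value.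

And the shape of the path? The blind forecast that the path would run in one stage holds: the path runs in one stage.

Do the two bonds change together, or one after the other? The forecast that C1-S2 would change before C8-N6 along the path holds: along the path C8-N6 lags behind C1-S2.

Go back to C8 and N6, and to C1 and S2, at the next point.

At 50% of the stretch of the path in which the bonds change, the electronic energy at B3LYP-D3(BJ)/def2-SVP in the gas phase is 9.0 kcal/mol above the minimum at the reactant end of the path, with C8-N6 at 2.40 Å (bond order 0.22), C1-S2 at 2.34 Å (0.45).

From the point at 50% of that stretch the energy has 44.1 kcal/mol yet to fall to the minimum at the product end of the path.

The step carries a -35.1 kcal/mol reaction energy at B3LYP-D3(BJ)/def2-SVP in the gas phase, in electronic energy, between the minima at the two ends of the path. A basis as small as def2-SVP describes oxidised sulfur poorly. B3LYP-D3(BJ)/def2-SVP puts this step's reaction energy too low: on the same geometries ωB97M-V/def2-TZVP gives -29.1 kcal/mol.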